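What has to happen along `C/[N:3]=[CH:5]/[CH:2]=[CH:4]\[O:7][C:6](=O)c1ccc(C#N)cc1>>C[N:3](/[CH:5]=[CH:2]\[CH:4]=[O:7])[C:6](=O)c1ccc(C#N)cc1`, and how high is the barrier for it?

Start with the bonds that have to be made and broken: N3-C6 forms, and O7-C6 breaks. As drawn, from left to right, this step is a 1,5-shift of an acyl group from oxygen to nitrogen.

Take the reactant along its open chain. N3 carries a methyl group and is doubly bonded to C5, which makes this end of the chain an imine. C5 bears one hydrogen and is singly bonded to C2. C2 and C4 each bear one hydrogen and are joined by a double bond. C4 carries O7, the ester oxygen, and O7 links the chain to C6, the carbonyl carbon of the acyl group. Besides its carbonyl oxygen, C6 bears a benzene ring with a cyano group para to C6. As drawn, the methyl group and C2 stand on opposite sides of N3-C5, while C5 and O7 stand on the same side of C2-C4.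

The acyl carbon C6 starts on O7 at one end of the chain and ends on N3 at the other. Between those two ends the bonding changes as well: N3-C5 drops to a single bond, C5-C2 rises to a double bond, C2-C4 drops to a single bond, and C4-O7 rises to a double bond. No bond of the methyl group, the benzene ring or the cyano group changes.

The product is an amide at N3, which now bears the methyl group, C5 and the acyl carbon C6, and O7 is now the oxygen of an aldehyde at C4.

Barriers from the reactant at its lowest located minimum, in electronic energy, in the gas phase, on geometries optimised at B3LYP-D3(BJ)/def2-SVP.

16.0 kcal/mol at B3LYP/def2-SVP, 11.4 kcal/mol at B3LYP-D3(BJ)/def2-SVP: this step's barrier moves by -4.6 kcal/mol between the two.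

Of its class 96 steps are computed alike: for them that move has a median of -2.5 kcal/mol, and eight of ten lie between -4.8 kcal/mol and -0.6 kcal/mol: this step lies inside that span.

A next step of this class computed alike: its barrier at B3LYP/def2-SVP plus the class's median, give or take 2.3 kcal/mol, is what to expect at B3LYP-D3(BJ)/def2-SVP: it held in eight of ten or more of these steps.

On this step itself 16.0 kcal/mol with the median added gives 13.5 kcal/mol, 2.1 kcal/mol from the 11.4 kcal/mol at B3LYP-D3(BJ)/def2-SVP: within that allowance; taken as it is, the barrier at B3LYP/def2-SVP misses that at B3LYP-D3(BJ)/def2-SVP by 4.6 kcal/mol; this step is itself among the 96 steps counted.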